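In `CC(C)[C:4]1=[CH:6][CH2:2][N:3]=[N:9][C@@H:7]1C>>CC(C)/[C:4]([CH:6]=[CH2:2])=[CH:7]\C.[N:3]#[N:9]` the reactant carries an isopropyl group on C4 and a methyl group on C7, and C7, a stereogenic carbon, bears one hydrogen beside that methyl group. C6 bears one hydrogen and C2 is a methylene carbon, with no further group on either, and neither nitrogen atom carries a group or a hydrogen. The reactant is a six-membered ring in which two neighbouring nitrogen atoms, joined by a double bond, stand across the ring from a carbon-carbon double bond. That carbon-carbon double bond is C4-C6, with C2 attached to C6 and C7 attached to C4; C2 is joined to N3, and C7 to N9. In the reaction C2-N3 and C7-N9 break, the ring opens, and N3 and N9 leave as a molecule of dinitrogen, in which N3-N9 rises to a triple bond. C2-C6 rises to a double bond, which makes C2 a terminal methylene end, C4-C7 rises to a double bond, and C4-C6 drops to a single bond, leaving an open-chain diene. This reaction's class has a card (a summary in numbers, counted over reactions of one class), which rests on 42 reactions of our own computing; each is, as drawn, a retro-Diels-Alder loss of dinitrogen from a 3,6-dihydropyridazine to a diene; without exception they start from a 3,6-dihydropyridazine with groups beside nitrogen and on the double bond; of each the card counts the path that forms the new stereogenic double bond in the (E) form. A barrier counts from the minimum at the reactant end of the path; all energies are electronic, at ωB97M-V/def2-TZVP//B3LYP-D3(BJ)/def2-SVP in the gas phase. On the card the middle eight tenths of the barriers run from 9.9 kcal/mol to 16.7 kcal/mol, around a median of 12.5 kcal/mol. For a member left out, the estimate by the others' median lies 2.3 kcal/mol from its calculated barrier on the mean; it comes within two kcal/mol for 45% of the members. Estimated from the other members alone, this reaction's barrier is 12.6 kcal/mol. Computed for this reaction itself, the barrier is 12.0 kcal/mol. This reaction's barrier falls inside the span of eight of ten of the card's barriers. At 0.6 kcal/mol too high, the estimate's miss is smaller than the card's mean error of 2.3 kcal/mol. Of the two breaking bonds the card counts, in each reaction, the shorter and the longer; at the saddle point, in eight of ten of the card's reactions the shorter breaking bond (C2-N3 here) measures between 1.66 Å and 1.85 Å; the card's estimate is 1.76 Å, the calculated length 1.81 Å; in eight of ten of the card's reactions the longer breaking bond (C7-N9 here) measures between 1.85 Å and 1.96 Å; the card's estimate is 1.89 Å, the calculated length 1.85 Å.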